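Both reactions start from the same dipole, `C=[O+][O-]`, and differ in one group on the alkene. In `[CH2:3]=[O+:1][O-:5].CC(=O)N(C)[CH:7]=[CH2:6]>>CC(=O)N(C)[C@@H:7]1[CH2:3][O:1][O:5][CH2:6]1` an acetyl(methyl)amino group stands on C7, attached through its nitrogen. In the other alkene, `[CH2:6]=[CH:7]c1ccc(C#N)cc1`, a 4-cyanophenyl group stands on the same carbon, attached through a ring carbon, with the cyano group at the opposite ring position. The other alkene carbon, C6, is a methylene end in both. The group that varies sits directly on an atom that gains a bond. Two bonds form, C3-C7 and O5-C6. C3-O1 drops to a single bond, and C7-C6 drops to a single bond. The product of the first reaction is `CC(=O)N(C)C1COOC1`, a five-membered ring with two adjacent oxygen atoms.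

The forecaster reasoned that the dipole would act mainly as an electrophile through O5, a mistaken premise, since in this carbonyl oxide O5 is the nucleophilic end and C3 the electrophilic one. It expected such an attack to go best at a nucleophilic C6. The forecaster argued that the nitrogen lone pair would feed density to C6. It judged that sharing this lone pair with the acetyl carbonyl would blunt the donation only somewhat. The forecaster reasoned that the 4-cyanophenyl group would withdraw density from the double bond and, on the same mistaken premise about O5, would make attack by O5 harder. The forecaster concluded that the acetyl(methyl)amino member would have the lower barrier, and it guessed a gap of a definite size between the two.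

Barriers are counted from the separated molecules; unless something else is named they are given in electronic energy, in the gas phase, at ωB97M-V/def2-TZVP//B3LYP-D3(BJ)/def2-SVP. Concerning the order of the two members, the blind forecast that the acetyl(methyl)amino member would have the lower barrier does not hold: the barrier in electronic energy above the separated molecules at ωB97M-V/def2-TZVP//B3LYP-D3(BJ)/def2-SVP in the gas phase for the 4-cyanophenyl member, -3.9 kcal/mol, is lower than that for the acetyl(methyl)amino member, -0.5 kcal/mol. On the size of the difference, the blind forecast of 2.5 kcal/mol for the gap by which the acetyl(methyl)amino member would lie below the other, both barriers taken in electronic energy above the separated molecules at ωB97M-V/def2-TZVP//B3LYP-D3(BJ)/def2-SVP in the gas phase, came out 5.9 kcal/mol too large. In the computed energies, the barrier in electronic energy above the separated molecules at ωB97M-V/def2-TZVP//B3LYP-D3(BJ)/def2-SVP in the gas phase of the acetyl(methyl)amino member lies 3.4 kcal/mol above that of the 4-cyanophenyl member. Alongside these figures, the barrier in electronic energy above the separated molecules at B3LYP-D3(BJ)/def2-SVP in the gas phase for the acetyl(methyl)amino member, -3.8 kcal/mol, is higher than that for the 4-cyanophenyl member, -7.0 kcal/mol.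

Each member reaches its product through an exo transition state. By bond order is meant the Wiberg bond order in the IAO basis, by charge the IAO charge, at B3LYP-D3(BJ)/def2-SVP. The transition state is early in both members. The group stands on C7. The next bond to ask about is C3-C7. The share of its change in bond order that C3-C7 has made at the transition state of the 4-cyanophenyl member, 19%, is smaller than that at the transition state of the acetyl(methyl)amino member, 26%. The two new bonds within each member come next. O5-C6 and C3-C7 are about equally far along at the transition state of the 4-cyanophenyl member, and at the transition state of the acetyl(methyl)amino member, C3-C7 and O5-C6 are about equally far along. Elsewhere at the reacting atoms, the two members are about the same in the share of its change in bond order that O5-C6 has made, the charge on C3 and the charge on O5, all at the transition state. At the end of the step, the reaction energy in electronic energy between the separate, relaxed molecules of the two sides at ωB97M-V/def2-TZVP//B3LYP-D3(BJ)/def2-SVP in the gas phase for the acetyl(methyl)amino member, -65.0 kcal/mol, is higher than that for the 4-cyanophenyl member, -68.7 kcal/mol.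

The two alkene carbons remain. At C7, the charge on C7 at the transition state of the 4-cyanophenyl member, -0.18 e, is more negative than that at the transition state of the acetyl(methyl)amino member, -0.08 e. At C6, the charge on C6 at the transition state of the 4-cyanophenyl member, -0.19 e, is more positive than that at the transition state of the acetyl(methyl)amino member, -0.24 e. Does the charge on C6 at the transition state go along with the barrier here?

In this pair the lower barrier in electronic energy above the separated molecules at ωB97M-V/def2-TZVP//B3LYP-D3(BJ)/def2-SVP in the gas phase goes with the less negative charge on C6 at the transition state.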